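`N[C:9](=[C:5]=[NH:2])[C:4](=[O:7])[OH:3]`

Notes to self on the hydroxyl shift. Bonds to make and break: O3-C5 forms, C4-O3 breaks. That is the whole list of drawn connections that change; the hydroxyl group walks from one carbon to another.

The reactant is `N[C:9](=[C:5]=[NH:2])[C:4](=[O:7])[OH:3]`. C9 sits in the middle: it carries the amino group, a double bond to C5, and a single bond to the acid carbon C4. C5 is doubly bonded to N2 as well, so it is a cumulated carbon. C4 holds the carbonyl oxygen O7 and the hydroxyl oxygen O3. The product is `[H]/[N:2]=[C:5](\[OH:3])[C:9](N)=[C:4]=[O:7]`. Now O3 is on C5, C5 keeps a double bond to N2, and C4 has become the cumulated carbon. In the drawings C9-C5 drops to a single bond. C4-C9 rises to a double bond. The cumulated unit has changed ends of the molecule, with C9 as the pivot.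

At the saddle point the reacting atoms O3, C4, C9 and C5 form a ring of four atoms. The saddle point and the minima on both sides were optimised at B3LYP-D3(BJ)/def2-SVP; every other level is a single point on those structures.

The open questions are these. How high is the climb for pushing a hydroxyl group through a four-atom ring? How much does that number move when the dispersion term is taken away? How much does it move on going to the other level, and in which direction?

Convention for what comes next: barriers are counted from the minimum at the reactant end of the path; unless something else is named they are given in electronic energy, in the gas phase, at B3LYP-D3(BJ)/def2-SVP.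

Shifts come ahead of the absolute values. For the dispersion term, at B3LYP-D3(BJ)/def2-SVP, in electronic energy, the D3(BJ) dispersion term moves the barrier, counted from the minimum at the reactant end of the path, by 0.2 kcal/mol, which counts as about the same. For the change of level, set against B3LYP-D3(BJ)/def2-SVP, M06-2X/def2-TZVP//B3LYP-D3(BJ)/def2-SVP raises the barrier, counted from the minimum at the reactant end of the path, by 3.4 kcal/mol, both in electronic energy in the gas phase.

Now the barriers themselves, in the same order of levels. According to the calculation, the barrier in electronic energy above the minimum at the reactant end of the path in the gas phase, always with the saddle point and the minima on both sides as optimised at B3LYP-D3(BJ)/def2-SVP, comes to 35.2 kcal/mol at B3LYP-D3(BJ)/def2-SVP, 35.4 kcal/mol at B3LYP/def2-SVP and 38.6 kcal/mol at M06-2X/def2-TZVP.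

Reaction energies get their own paragraph. At the geometry's own level the calculation gives a 6.4 kcal/mol reaction energy in electronic energy between the minima at the two ends of the path at B3LYP-D3(BJ)/def2-SVP in the gas phase. Next comes a 6.7 kcal/mol reaction energy in electronic energy between the minima at the two ends of the path at B3LYP/def2-SVP//B3LYP-D3(BJ)/def2-SVP in the gas phase. The remaining level gives a 5.8 kcal/mol reaction energy in electronic energy between the minima at the two ends of the path at M06-2X/def2-TZVP//B3LYP-D3(BJ)/def2-SVP in the gas phase.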